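Let us start with what sits on the reacting atoms in `C/[N+:1]([O-:7])=[CH:9]/C#N.CN(C)[C:5]#[N:3]>>CN(C)[C:5]1=[N:3][C@@H:9](C#N)[N:1](C)[O:7]1`: you see a methyl group on N1, a cyano group and one hydrogen on C9, and a dimethylamino group on C5. The step drawn here, read from left to right, is a 1,3-dipolar cycloaddition of a nitrone to a nitrile. What is each molecule? On the left stands the nitrone, where N1 is double-bonded to C9 and bears a formal positive charge, while O7, attached to N1, bears a formal negative charge. Beside it stands the nitrile, with a triple bond between C5 and N3. And what do you find on the right? You find one neutral molecule containing a ring of five atoms: O7, C5, N3, C9 and N1. Which bonds are new? Two bonds form, C9-N3 and O7-C5. Which bonds are gone? None is gone outright. C9-N1 drops to a single bond, and N3-C5, triple in the nitrile, is double in the product. What has become of C9? It now carries four different substituents and is drawn as a stereocentre. And C5? Its neighbours are now O7, N3 and the nitrogen of the dimethylamino group. Electronic energies in the gas phase are used throughout; reaction energies are differences between the separate, relaxed molecules of the two sides; the geometries come from B3LYP-D3(BJ)/def2-SVP and stay the same at both levels. For this step the calculation gives a reaction energy of -32.1 kcal/mol at B3LYP-D3(BJ)/def2-SVP and of -24.8 kcal/mol at B3LYP-D3(BJ)/def2-TZVP, a shift of +7.3 kcal/mol. Over 67 counted steps of this class, the same change of level shifts the reaction energy by +7.3 kcal/mol in the median, by +6.0 kcal/mol to +8.2 kcal/mol in eight of ten; this step is among those counted and lies inside that span. For a further step of this class, the class's rule gives its reaction energy at B3LYP-D3(BJ)/def2-TZVP as the one at B3LYP-D3(BJ)/def2-SVP plus 7.3 kcal/mol, give or take 1.3 kcal/mol (how far the span above reaches from its median); what the margin covers is the shift's spread among the counted steps, not the error of either level. On this step -32.1 kcal/mol plus 7.3 kcal/mol gives -24.8 kcal/mol, which is the value computed at B3LYP-D3(BJ)/def2-TZVP to the tenth. On the same geometries the more reliable ωB97M-V/def2-TZVP gives this step a reaction energy of -36.1 kcal/mol.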